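Take the step as drawn and read off, as you go, which groups sit on or next to the reacting atoms: `N#C[C:8]1=[C:7](C#N)[C@H:3]2[CH2:1][CH2:6][C@@H:5]1[CH:10]=[C:2]2C(F)(F)F>>N#C[c:8]1[c:7](C#N)[cH:3][c:2](C(F)(F)F)[cH:10][cH:5]1.[CH2:1]=[CH2:6]`. As drawn, from left to right, this step is a retro-Diels-Alder loss of an alkene from a bicyclooctadiene to an arene.

What do you see around the bonds that break? In the reactant `N#C[C:7]1=[C:8](C#N)[C@H:5]2[CH:10]=[C:2](C(F)(F)F)[C@@H:3]1[CH2:1][CH2:6]2`, C3 and C5 are the two bridgeheads, and each carries one hydrogen. Three bridges of two carbons each run between them. C1 and C6 are methylene carbons and make up the saturated bridge. C7 and C8 make up a second bridge, a double bond with one cyano group on each carbon; C7 stands next to C3, and C8 next to C5. C2 and C10 make up the third bridge, also a double bond; the trifluoromethyl group stands on C2, next to C3, and C10 carries a hydrogen.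

Which bonds are gone on the product side? C3-C1 and C5-C6 break: two bonds, each from a bridgehead to a methylene carbon. And which are new? You will find every bond of the product side between atoms already bonded in the reactant. C6-C1 rises to a double bond, and those two carbons make up ethene, `C=C`. C3-C7, C3-C2, C8-C5 and C5-C10, drawn single in the reactant, gain double-bond character, while C7-C8 and C10-C2, drawn double there, become ring bonds of the arene `N#C[c:8]1[cH:5][cH:10][c:2](C(F)(F)F)[cH:3][c:7]1C#N`, whose six ring carbons are C3, C7, C8, C5, C10 and C2.

Throughout this class one molecule becomes two; each reaction energy is the difference between the separate, relaxed molecules of the two sides: what the product side has, less what the reactant side has; geometries, harmonic frequencies and energies are all computed at B3LYP-D3(BJ)/def2-SVP in the gas phase; 298.15 K, every species an ideal gas at 1 atm. The correction of this step is -17.5 kcal/mol: its reaction energy is 6.8 kcal/mol in electronic energy and -10.7 kcal/mol in free energy. -14.0 kcal/mol is the entropy term by itself: splitting one molecule into two trades vibration for translation and rotation; the rest of the correction, -3.5 kcal/mol, is zero-point energy and thermal enthalpy. Whatever the class, over 8,144 computed steps in which one molecule becomes two, the largest with 24 non-hydrogen atoms, -15.1 kcal/mol is the median correction, and from -17.1 kcal/mol to -13.3 kcal/mol lie four in five; for a step whose class is not counted, that gives: electronic reaction energy less 15.1 kcal/mol, margin 2.0 kcal/mol. The margin is too narrow for some kinds of splitting, though, which take off about 18 kcal/mol. For the 149 steps counted in this class alone the correction has a median of -16.5 kcal/mol and spans -17.0 kcal/mol to -15.8 kcal/mol in four cases of five; the step told here stands under that range. The class's rule gives a further step's reaction energy in free energy as its electronic reaction energy less 16.5 kcal/mol, give or take 0.7 kcal/mol, that range's farthest reach from its median; the margins told here describe the correction's spread, not the reaction energy's accuracy. This step by the coarser rule: -8.3 kcal/mol, against -10.7 kcal/mol from the calculation, a gap of 2.4 kcal/mol, outside that rule's margin of 2.0 kcal/mol. By the class's rule the estimate is 6.8 kcal/mol less 16.5 kcal/mol, or -9.7 kcal/mol: a gap of 1.0 kcal/mol to the computed -10.7 kcal/mol, outside that rule's margin of 0.7 kcal/mol; here the class's rule comes nearer.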